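What do the drawings fix before any calculation? The reaction as drawn is `c1c(cccc1)CCOC(/[CH:9]=[CH:2]/c1cccc(Cl)c1)=O.[CH:5]1=[CH:1][CH:4]=[CH:6]C1.c1ccc(Nc2c(Nc3ccccc3)c(=O)c2=O)cc1>>c1cc(CCOC([C@H:9]2[C@@H:6]3C[C@H:5]([C@@H:2]2c2cc(ccc2)Cl)[CH:1]=[CH:4]3)=O)ccc1.c1cc(ccc1)Nc1c(=O)c(=O)c1Nc1ccccc1`. In the substrate, C9 carries the ester group and C2 carries the chlorophenyl ring, and the two carbons share a double bond. In the cyclopentadiene, C5-C1 and C4-C6 are drawn double, and C1-C4 is drawn single. The diphenylsquaramide stands unchanged on both sides of the arrow. Comparing the two sides, C2-C5 forms and C9-C6 forms. C9-C2, C5-C1 and C4-C6 each drop to a single bond, and C1-C4 turns into a double bond. This is a Diels-Alder reaction of an unsaturated carbonyl compound with a squaramide beside it.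

Two things remain open: how high the barrier is and how long the forming bonds are at the transition state. What can be reasoned from the drawings? The forecaster was shown the drawings, the changing bonds, the method and what was asked, and no number. The forecaster reasoned that the two nitrogen-hydrogen groups of the diphenylsquaramide would clamp the ester carbonyl oxygen. It reasoned that this would make C2 the more electrophilic end of the double bond. The forecaster expected C2-C5 to be the shorter forming bond at the saddle point and C9-C6 clearly the longer. The aryl group on C2 should temper that gap. The forecaster assumed that conjugation of the aryl group with the alkene would be partly lost on reaction. It judged that this would make the substrate clearly less reactive. The clamping should recover only part of that penalty. The forecaster reasoned that the benefit of association would drop out of the apparent barrier. It concluded that the barrier would reflect a modestly activated substrate facing a very reactive cyclic diene.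

Testing any of this requires knowing what the numbers are. OrbMol v2 (a neural network potential) produced both geometries and energies. The potential mimics ωB97M-V with def2-TZVPD. Geometries and energies both carry a correction from a small network trained on like steps at the potential's target DFT level. Energies are gas-phase electronic energy, measured from the starting minimum; at the reactant end the molecules lie together as one complex.

What is the barrier? The computation shows an activation barrier of 16.9 kcal/mol; the blind guess of 18.0 kcal/mol for the barrier ended up 1.1 kcal/mol too high. What is the energy balance of the step? It stands at an energy of reaction of -21.9 kcal/mol between the minima at either end, the products lying together as one complex. A single conformer and arrangement of the partners was followed, and a lower one may exist.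

What can be said of the bonds themselves? GFN2-xTB provided the Wiberg bond orders. The two new contacts appear as C2-C5 with a bond order of 0.35 at the saddle and C9-C6 with a bond order of 0.28. The alkene carbons show C9-C2 with a bond order of 1.42. The cyclopentadiene carbons show C5-C1 with a bond order of 1.44, C1-C4 with a bond order of 1.41 and C4-C6 with a bond order of 1.47.

A distance needs a yardstick, and the product supplies one, with a C2-C5 separation of 1.57 Å at the product end of the path and C9-C6 at 1.57 Å at the end of the path. What, then, do the forming bonds measure at the transition state? One answer is C2-C5 at 2.15 Å at the saddle point; the guess of 2.10 Å for C2-C5 came out 0.05 Å too short. The remaining bond appears as C9-C6 at 2.25 Å at the transition state; the forecast of 2.50 Å for C9-C6 came out 0.25 Å too long. Not drawn is a hydrogen bond at all three points, from a hydrogen on nitrogen of the diphenylsquaramide to a carbonyl oxygen (two bonds from C9). The drawing leaves out a hydrogen bond from another hydrogen on nitrogen of the diphenylsquaramide to a carbonyl oxygen (two bonds from C9), present at all three points. The carbonyl group on the alkene lies under the diene (endo), and the other approach is not told here.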